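The reacting atoms of `[O-][N+](c1ccc([C@H](O)[C:7](=[CH2:4])C(Oc2c(C(=O)OC)cccc2)=O)cc1)=O.[CH:6]1CCCCC1>>C(c1ccccc1OC([C:7]([C@@H](O)c1ccc(cc1)[N+]([O-])=O)[CH2:4][CH:6]1CCCCC1)=O)(OC)=O` carry their groups in plain view. C4 is a methylene carbon with two hydrogens and a double bond to C7. C7 bears two substituents: an ester carbonyl group, whose single-bonded oxygen joins a benzene ring with a methyl ester on the neighbouring ring carbon, and a carbon holding a hydroxyl group and a nitrophenyl ring. C6, the radical carbon of the cyclohexyl radical, carries one hydrogen and two ring carbons. What happens here is an addition of a carbon radical at the methylene end of an alkene that bears a carbonyl group. C4-C6 forms and C4-C7 becomes a single bond. In the product the unpaired electron stands on C7, next to the ester carbonyl group.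

Two questions of geometry stand open. How long is C4-C6 in the transition structure, and how far has C4-C7 moved from its length in the substrate? Then come the energies: how high does the barrier lie, and where does the step end?

For the new bond, the computation yields C4-C6 at 2.38 Å in the transition state and C4-C6 measuring 1.54 Å at the path's end. Set side by side, the alkene bond shows C4-C7 of length 1.33 Å at the path's reactant end, C4-C7 measuring 1.35 Å in the transition structure and C4-C7 measuring 1.48 Å at the end of the path. On energies, barriers count from the complex of both partners, in gas-phase free energy (low modes treated after Grimme, 1 atm and 298 K). The source of structures and energies is the neural network potential OrbMol v2. For the height of the saddle point, the computation returns a barrier of 6.0 kcal/mol. The step as drawn comes out with a reaction energy of -24.6 kcal/mol, between the path's two minima. One arrangement and conformer of the partners was followed, and a lower one is not ruled out. The potential was fitted to ωB97M-V with def2-TZVPD.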